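How high is the barrier when this gold complex closes its ring? Begin with the drawing:

`[Au+:3]<-1(<-[CH:4]#[C:2]1CN[C:6](C(F)(CCC)CCC)=[O:1])<-[C:5]1N(CCN1c1c(cc(C)cc1C)C)c1c(cc(cc1C)C)C>>[Au:3](<-[C:5]1N(CCN1c1c(cc(cc1C)C)C)c1c(C)cc(cc1C)C)/[CH:4]=[C:2]1\C[NH+]=[C:6]([O:1]1)C(CCC)(F)CCC`

At the start Au3 bears a dimesityl imidazolidinylidene carbene. The alkyne C4-C2 sits side-on on the same metal, and a methylene links C2 to the amide nitrogen, whose neighbour C6 carries O1 and a carbon bearing fluorine and propyl chains. The origin of both energies and geometries is OrbMol v2, which is a neural network potential. The complex is a singly charged cation, taken without a counterion. What happens here is the closure of a five-membered ring by an amide oxygen on a gold-bound alkyne. As the drawing has it, C2-O1 forms, and Au3-C2 breaks.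

The forecaster saw the drawing, the kind of step, the method and a note on the starting form, and no number. The forecaster reasoned that the carbene, a strong donor, would make the cationic gold a somewhat weaker acceptor while leaving the side-on alkyne well activated, with the mesityl flanks shielding the metal and staying clear of the reacting site. It took attack at C2 as an exo closure and judged that the secondary amide would need no costly rotation, only a swing of the tether toward the alkyne. It counted the fluorine against the closure, as withdrawal of electron density from C6 would make O1 a poorer nucleophile and a contact with the amide hydrogen might hold the starting geometry, while the dipropyl carbon would compress the reactive conformation and offset part of that penalty. It reasoned that in the gas phase the growing charge had only the compact cation to spread across oxygen, carbon and nitrogen, and it expected a modest barrier. Ring closure looked exothermic, so it placed the saddle point fairly early to middling, with the forming bond still well longer than its final value, gold slipping toward C4 as the alkyne bent, and the bond from gold to C4 tightening toward a sigma bond.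

The other steps of the cycle were left out. C4-C2 moves from 1.22 Å in the starting form to 1.25 Å at the top of the barrier and to 1.31 Å in the final form. OrbMol v2 imitates ωB97M-V/def2-TZVPD; a small network trained at that level on like steps corrected its electronic energies. In the starting form Au3-C4 is 2.22 Å, at the top of the barrier 2.10 Å, in the final form 2.05 Å. Values are gas-phase electronic energy, counted from the starting form, where nothing else is named. The path runs over a saddle point 12.2 kcal/mol above the start in electronic energy. The path began from one initial conformer. On the barrier in electronic energy the forecaster said 11.0 kcal/mol, which is 1.2 kcal/mol too low. The end minus the start is -0.4 kcal/mol in electronic energy, too little to call one the lower. Thermal terms were taken from the uncorrected potential. The free energy profile has an activation barrier of 12.5 kcal/mol in free energy (298 K, one atmosphere, low modes after Grimme). In free energy at 298 K the end lies at -0.2 kcal/mol against the start. At the top of the barrier C2-O1 is 2.01 Å, in the final form 1.48 Å. On C2-O1 at the saddle point the forecaster said 2.02 Å, which is 0.01 Å too long. Au3-C2 goes from 2.27 Å through 2.65 Å at the top of the barrier to 2.90 Å. For Au3-C2 in the transition structure the forecast was 2.72 Å, 0.07 Å too long.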